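`CCO[C:9]1=[C:1](Cl)[CH2:5][N:4]=[N:2][CH2:8]1`

An ethoxy group sits on C9 and a chlorine atom on C1, and these two carbons are the ends of the carbon-carbon double bond in the ring of the reactant: `CCO[C:9]1=[C:1](Cl)[CH2:5][N:4]=[N:2][CH2:8]1>>CCO[C:9]([C:1](Cl)=[CH2:5])=[CH2:8].[N:4]#[N:2]`. The ring as drawn has six atoms, in the sequence C9, C1, C5, N4, N2, C8. C5 and C8 are methylene carbons, each bonded to one ring nitrogen. C5 is bonded to the carbon that bears chlorine, and C8 to the carbon that bears the ethoxy group. N4 and N2 are joined by a double bond and carry no substituent.

Which bonds does the ring lose? C5-N4 breaks and C8-N2 breaks. These are the two bonds that tie the nitrogen pair to carbon, so the pair leaves as a molecule of nitrogen, in which N2-N4 is a triple bond. One molecule goes in and two come out.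

What becomes of the four carbons left behind? They stay in one open chain, in the sequence C5, C1, C9, C8. C5-C1 rises to a double bond. C9-C8 rises to a double bond. C1-C9 drops to a single bond. The product is a diene with methylene ends at C5 and C8.

Where do the two groups end up? Chlorine stays on C1 and the ethoxy group stays on C9, and their bonds to these carbons are drawn alike on both sides of the reaction. They now stand on the two inner carbons of the diene. The two sides of the ring differ as well: C5-N4 lies next to the chlorine-bearing carbon, and C8-N2 lies next to the ethoxy-bearing carbon.

How high is the pass that leads from the ring to the diene and the molecule of nitrogen?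

Each number in a solvent rests on single points at the gas-phase geometries, in electronic energy at B3LYP-D3(BJ)/def2-SVP, and is set against the gas phase; the barrier is counted from the minimum at the reactant end of the path; up to 0.5 kcal/mol counts as about the same. For the loss of nitrogen from this ring, the calculation finds a barrier of 10.6 kcal/mol in the gas phase. With the conductor-like model, acetonitrile raises the barrier by 1.0 kcal/mol; toluene raises it by 0.6 kcal/mol. With SMD, acetonitrile raises the barrier by 1.7 kcal/mol; toluene raises it by 1.1 kcal/mol. Between the conductor-like model and SMD the barrier differs most for acetonitrile: by 0.7 kcal/mol, SMD's being the higher.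

By charge is meant the IAO charge. The labelled atoms are the six ring atoms of the reactant, C9, C1, C5, N4, N2 and C8; at them C5-N4 breaks, C8-N2 breaks, C5-C1 rises to a double bond, C9-C8 rises to a double bond, C1-C9 drops to a single bond and N2-N4 becomes a triple bond. The labelled atoms bear about as much charge, whatever its sign, at the transition state as at the reactant end of the path. Take 100 steps computed alike whose labelled atoms bear about as much charge, signs aside, at the transition state: acetonitrile in the conductor-like model lowers the barrier in 51 of them, leaves it about the same in 33 and raises it in 16; this step is among the 16 with the higher barrier; in SMD acetonitrile raises this step's barrier.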